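Before any energy, what do the drawn structures actually say? The reaction is `C[CH2:4][OH:9].FC(F)[C:6](C1OCCO1)=[O:5]>>C[CH:4]=[O:9].FC(F)[C@@H:6](C1OCCO1)[OH:5]`. On the left stand `C[CH2:4][OH:9]` and `[O:5]=[C:6](C(F)F)C1OCCO1`. C4 carries a methyl group, the oxygen O9 and the hydrogen H4, and O9 carries the hydrogen H9. C6 is a carbonyl carbon with the oxygen O5. On one side C6 bears a difluoromethyl group, and on the other it bears a five-membered ring with two oxygens, joined through the ring carbon that lies between them.

What has to change? H4 leaves C4 for C6, so H4-C4 breaks and H4-C6 forms. H9 leaves O9 for O5, so O9-H9 breaks and H9-O5 forms. C4-O9 rises to a double bond, and C6-O5 drops to a single bond. The right side holds `CC=O` and `O[C@@H](C(F)F)C1OCCO1`. The step drawn here, read from left to right, is an uncatalysed transfer of two hydrogens from an alcohol to a carbonyl group.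

A barrier is always a barrier at some level, so a sceptic first asks where the structures come from. The saddle point and the minima on both sides were optimised at B3LYP-D3(BJ)/def2-SVP, and each further level here is a single point on those geometries. Two questions stay open. What does leaving the geometry's own level do to the barrier? And what does the barrier come to at each level?

For the energies, the level is B3LYP-D3(BJ)/def2-SVP in the gas phase, the energies are given in electronic energy and a barrier is counted from the separated molecules, unless something else is named. Start with the level that opens with the same functional name: from B3LYP-D3(BJ)/def2-SVP to B3LYP/6-31G(d)//B3LYP-D3(BJ)/def2-SVP the barrier, counted from the separated molecules, rises by 10.0 kcal/mol (this shift includes the effect of dropping the dispersion correction); both barriers are in electronic energy in the gas phase. Now take a level that changes both functional and basis set: from B3LYP-D3(BJ)/def2-SVP to PBE0-D3(BJ)/def2-TZVP//B3LYP-D3(BJ)/def2-SVP the barrier, counted from the separated molecules, rises by 4.1 kcal/mol; both barriers are in electronic energy in the gas phase. Another level of that kind needs checking too: from B3LYP-D3(BJ)/def2-SVP to ωB97M-V/def2-TZVP//B3LYP-D3(BJ)/def2-SVP the barrier, counted from the separated molecules, rises by 10.3 kcal/mol; both barriers are in electronic energy in the gas phase. The last one remains to be asked about: from B3LYP-D3(BJ)/def2-SVP to ωB97X-D/def2-TZVP//B3LYP-D3(BJ)/def2-SVP the barrier, counted from the separated molecules, rises by 9.9 kcal/mol; both barriers are in electronic energy in the gas phase.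

Those are differences, and a sceptic also wants the barriers themselves. In the calculation, on the geometries optimised at B3LYP-D3(BJ)/def2-SVP, the saddle point's and those of the minima on both sides, the barrier in electronic energy above the separated molecules in the gas phase comes to 9.5 kcal/mol at B3LYP-D3(BJ)/def2-SVP, 19.5 kcal/mol at B3LYP/6-31G(d), 13.6 kcal/mol at PBE0-D3(BJ)/def2-TZVP, 19.8 kcal/mol at ωB97M-V/def2-TZVP and 19.4 kcal/mol at ωB97X-D/def2-TZVP.

What separates the two sides of the step once the molecules are relaxed and apart? The geometry's own level returns a reaction energy of -10.5 kcal/mol at B3LYP-D3(BJ)/def2-SVP in the gas phase, in electronic energy, between the separate, relaxed molecules of the two sides. Beside it stands a reaction energy of -8.4 kcal/mol at B3LYP/6-31G(d)//B3LYP-D3(BJ)/def2-SVP in the gas phase, in electronic energy, between the separate, relaxed molecules of the two sides. The series continues with a reaction energy of -9.2 kcal/mol at PBE0-D3(BJ)/def2-TZVP//B3LYP-D3(BJ)/def2-SVP in the gas phase, in electronic energy, between the separate, relaxed molecules of the two sides. Then comes a reaction energy of -10.1 kcal/mol at ωB97M-V/def2-TZVP//B3LYP-D3(BJ)/def2-SVP in the gas phase, in electronic energy, between the separate, relaxed molecules of the two sides. Closing the series is a reaction energy of -9.4 kcal/mol at ωB97X-D/def2-TZVP//B3LYP-D3(BJ)/def2-SVP in the gas phase, in electronic energy, between the separate, relaxed molecules of the two sides.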